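In the azide `C=CC[N:6]=[N+:9]=[N-:8]`, an allyl group sits on N6, which is one end of the nitrogen chain; N9 is the central nitrogen and carries a formal positive charge, and N8, the other end, carries a formal negative charge. In the alkyne `FC[C:7]#[CH:5]`, a fluoromethyl group sits on C7, and C5 bears a hydrogen atom. The product as drawn is `C=CC[n:6]1[n:9][n:8][cH:5][c:7]1CF`. The step drawn here, read from left to right, is a 1,3-dipolar cycloaddition of an azide to an alkyne. Two bonds form: N6-C7 joins the nitrogen bearing the allyl group to the carbon bearing the fluoromethyl group, and N8-C5 joins the terminal nitrogen to the carbon bearing hydrogen. The product contains a five-membered ring of three nitrogen atoms and two carbon atoms, with the allyl and fluoromethyl groups on neighbouring ring atoms. N6-N9 and N9-N8, each drawn double in the azide, and C7-C5, drawn triple in the alkyne, become bonds of that ring. The product as drawn carries no formal charges. Every barrier here is an electronic energy at B3LYP-D3(BJ)/def2-SVP; barriers are heights above the separated molecules; the geometries are those optimised in the gas phase, and a solvent model enters by single-point energies on them. In a conductor-like polarizable continuum model of acetonitrile this step's barrier is 12.8 kcal/mol; in the SMD (solvation model based on density) continuum model of acetonitrile it is 11.5 kcal/mol; that makes a shift of -1.3 kcal/mol. Looking at all 465 counted steps of this class, the median shift of the barrier is -1.1 kcal/mol; eight of ten lie between -1.3 kcal/mol and -0.8 kcal/mol; this step, itself counted, lies at the lower edge of that span. When a further step of the class is taken up, the barrier in the conductor-like model of acetonitrile less 1.1 kcal/mol serves as the estimate of the one in the SMD model of acetonitrile, the margin being 0.3 kcal/mol (so far does the span reach from its median); what the margin covers is the shift's spread among the counted steps, not a model's error. On the present step 12.8 kcal/mol less 1.1 kcal/mol comes out at 11.7 kcal/mol; the calculation in the SMD model of acetonitrile gives 11.5 kcal/mol; the gap, 0.2 kcal/mol, lies inside the margin; the barrier in the conductor-like model of acetonitrile, left as it is, lies 1.3 kcal/mol from the value computed in the SMD model of acetonitrile.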